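At the reactant end of the path, before any bond has started to change, there is a single molecule, and the step carries it to a single product: `C[SiH:4](C)[CH2:8][C:2](c1ccccc1F)=[O:5]>>C[SiH:4](C)[O:5][C:2](c1ccccc1F)=[CH2:8]`.

As drawn, from left to right, this step is a 1,3-shift of a silyl group from carbon to oxygen.

What is the molecule at this end? It is a ketone. C2 is the carbonyl carbon, doubly bonded to O5. One neighbour of C2 is a phenyl ring, and the other is C8, a methylene carbon with two hydrogens. C8 also carries Si4.

What stands on the silicon? Si4 bears two methyl groups and one hydrogen, and its remaining bond goes to C8.

What stands on the ring? The phenyl ring carries one fluorine, on the ring carbon next to the one joined to C2. That puts the fluorine in the ortho position, on the aromatic substituent of the carbonyl carbon.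

Which atoms take part? Four atoms form the reacting chain: Si4, C8, C2 and O5, in that order. Si4 and O5 share no bond at this end of the path. They are linked through C8 and C2.

Which bonds change? Si4-O5 forms. Si4-C8 breaks. C8-C2 rises to a double bond. C2-O5 drops to a single bond. That makes one bond formed, one broken and two that change their order.

What does the molecule look like at the product end? The silicon now stands on oxygen: Si4 is joined to O5, and O5 is joined to C2 by a single bond. C2 is doubly bonded to C8, which has become a methylene end with its two hydrogens and no silicon on it.

What stays as it was? The two methyl groups and the hydrogen remain on Si4. The phenyl ring keeps its fluorine and remains attached to C2. Reactant and product hold the same atoms, joined in a different order.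

How far a bond has come means the share that it has made of its change in Wiberg bond order between the path's two ends; energies are electronic, at B3LYP-D3(BJ)/def2-SVP, in the gas phase, counted from the minimum at the reactant end of the path. The barrier comes to 33.1 kcal/mol, the reaction energy to -5.4 kcal/mol. The saddle point has Si4-O5 at 1.95 Å (bond order 0.41) and Si4-C8 at 2.27 Å (bond order 0.38).

On the mean the two forming and breaking bonds have come 54% of their way at the saddle point; the 56 steps of its class computed alike show a median of 54%, eight of ten between 52% and 55%: this step lies at that median. These steps split at their median reaction energy, -7.7 kcal/mol: the more downhill half has its saddle points at a median of 54%, the other half at 54%: within a point of each other: in this class the two halves do not part; this step is of the less downhill half. Beside two other classes computed alike, from the most downhill on, each with its median reaction energy and the median of how far the bonds have come at its saddle points: a Curtius rearrangement, 205 steps: -47.6 kcal/mol, 34%; this step's class, 56 steps: -7.7 kcal/mol, 54%; a ring opening of an aziridine to an azomethine ylide, 51 steps: -1.2 kcal/mol, 58%. In this step's class the bonds have come within 2 points of the class's median in eight of ten or more of the steps: so much to allow for on a next step of the class. At the more reliable ωB97M-V/def2-TZVP the median reaction energy for the Curtius rearrangement would be about -56 kcal/mol in place of -47.6 kcal/mol. At ωB97M-V/def2-TZVP the median reaction energy for the ring opening of an aziridine to an azomethine ylide would be about +7 kcal/mol in place of -1.2 kcal/mol, so over half of the steps counted for it are uphill, not downhill.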